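What sits on the reacting atoms in `CC(C)(c1ccccc1Cl)[CH:2]=[O+:3][BH3-:9]>>CC(C)(c1ccccc1Cl)[CH2:2][O:3][BH2:9]`? C2 carries a hydrogen and a quaternary carbon, and that carbon bears two methyl groups and an ortho-chlorophenyl ring. O3 is double-bonded to C2, bears a positive formal charge and is also bonded to B9. B9 bears a negative formal charge and three hydrogens, H9 among them. As drawn, H9-C2 forms, B9-H9 breaks and C2-O3 drops to a single bond.

The step drawn here, read from left to right, is a hydride shift from boron to carbon in the Lewis adduct of a borane and a carbonyl compound.

What could be said before any calculation? The forecaster reasoned that the step must have a real barrier because B9-H9 would have to stretch while H9-C2 formed. It also expected the adduct to start from a stabilized charge-separated well. The forecaster judged the chlorine too remote from the reacting atoms to exert more than a weak pull. For the overall change, the forecaster reasoned that a dative complex would become a neutral boron-oxygen ester with a new strong carbon-hydrogen bond, and it expected a clearly downhill reaction.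

Before asking how high the climb is, a sceptic must ask what is being counted. Energies are given in electronic energy at ωB97M-V/def2-TZVP//B3LYP-D3(BJ)/def2-SVP in the gas phase and a barrier is counted from the reactant at its lowest located minimum, unless something else is named.

The calculation finds a barrier that comes to 16.2 kcal/mol above the reactant at its lowest located minimum, in electronic energy at ωB97M-V/def2-TZVP//B3LYP-D3(BJ)/def2-SVP in the gas phase. The blind forecast of 15.0 kcal/mol for the barrier in electronic energy above the reactant at its lowest located minimum at ωB97M-V/def2-TZVP//B3LYP-D3(BJ)/def2-SVP in the gas phase came out 1.2 kcal/mol too low, which counts as a hit.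

Is a bare electronic energy the right quantity, though? Vibration is the first thing to ask about, and zero-point energy gives a barrier that comes to 15.5 kcal/mol above the reactant at its lowest located minimum, in electronic energy with zero-point energy at ωB97M-V/def2-TZVP//B3LYP-D3(BJ)/def2-SVP in the gas phase. The enthalpy of activation is the enthalpy of the saddle point minus the enthalpy of the reactant. Counted that way, the step shows a barrier that comes to 15.1 kcal/mol above the reactant at its lowest located minimum, in enthalpy at ωB97M-V/def2-TZVP//B3LYP-D3(BJ)/def2-SVP in the gas phase. Free energy brings a barrier that comes to 15.9 kcal/mol above the reactant at its lowest located minimum, in free energy (harmonic, 1 atm) at ωB97M-V/def2-TZVP//B3LYP-D3(BJ)/def2-SVP in the gas phase.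

What of the low modes? Their treatment after Grimme yields a barrier that comes to 16.0 kcal/mol above the reactant at its lowest located minimum, in free energy (low modes after Grimme, 1 atm) at ωB97M-V/def2-TZVP//B3LYP-D3(BJ)/def2-SVP in the gas phase. And the standard state? The harmonic count then stands at a barrier that comes to 15.9 kcal/mol above the reactant at its lowest located minimum, in free energy (harmonic, 1 M) at ωB97M-V/def2-TZVP//B3LYP-D3(BJ)/def2-SVP in the gas phase. The count with Grimme's low modes stands at a barrier that comes to 16.0 kcal/mol above the reactant at its lowest located minimum, in free energy (low modes after Grimme, 1 M) at ωB97M-V/def2-TZVP//B3LYP-D3(BJ)/def2-SVP in the gas phase.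

One question remains on the barrier: where does the count start? Every value so far starts from the reactant at its lowest located minimum. The end of the path offers a starting point of its own, with a barrier that comes to 14.9 kcal/mol above the minimum at the reactant end of the path, in electronic energy at ωB97M-V/def2-TZVP//B3LYP-D3(BJ)/def2-SVP in the gas phase.

And where does the step lead?

The path closes with a reaction energy that comes to -35.5 kcal/mol between the minima at the two ends of the path, in electronic energy at ωB97M-V/def2-TZVP//B3LYP-D3(BJ)/def2-SVP in the gas phase.

The same change shows a reaction energy that comes to -35.5 kcal/mol between the reactant and the product, each at its lowest located minimum, in electronic energy at ωB97M-V/def2-TZVP//B3LYP-D3(BJ)/def2-SVP in the gas phase.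

The calculation also reports a reaction energy that comes to -35.0 kcal/mol between the minima at the two ends of the path, in electronic energy at B3LYP-D3(BJ)/def2-SVP in the gas phase.

The blind forecast of -31.0 kcal/mol for the reaction energy in electronic energy between the reactant and the product, each at its lowest located minimum at ωB97M-V/def2-TZVP//B3LYP-D3(BJ)/def2-SVP in the gas phase came out 4.5 kcal/mol too high.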